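I start with the drawn reactant, `CC[C:6]1=[CH:8][CH2:5][S:7](=O)(=O)[CH2:1]1`. The ring has five members. S7 sits between C1 and C5 and carries two oxygens. C1 and C5 are methylene carbons. C6 carries the ethyl group and is double-bonded to C8, and C8 carries one hydrogen. Nothing else sits on the ring.

The products are `[CH2:5]=[CH:8][C:6](=[CH2:1])CC` and `O=[S:7]=O`. So I commit to the bond list. C5-S7 breaks. C1-S7 breaks. C5-C8 rises to a double bond. C6-C1 rises to a double bond. C8-C6 drops to a single bond. Sulfur leaves with both oxygens as sulfur dioxide. The four ring carbons remain as a diene with the ethyl group on C6.

What should this cost? The forecaster reasoned that the new carbon-carbon pi bond and the diene conjugation would nearly pay for the two lost carbon-sulfur bonds. It expected sulfur dioxide to be a very stable partner. The products would then lie somewhat above the reactant in electronic energy. The forecaster pictured an allowed suprafacial path through a well-organized transition state. It reasoned that such a path would ease the climb. It judged that the ethyl group would lower the barrier slightly.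

Now I need a convention before I quote anything. Barriers are counted from the reactant at its lowest located minimum; unless something else is named they are given in electronic energy, in the gas phase, at ωB97M-V/def2-TZVP//B3LYP-D3(BJ)/def2-SVP. For this saddle point the calculation gives a 34.7 kcal/mol barrier in electronic energy above the reactant at its lowest located minimum at ωB97M-V/def2-TZVP//B3LYP-D3(BJ)/def2-SVP in the gas phase. On the height of the climb: the blind forecast of 33.0 kcal/mol for the barrier in electronic energy above the reactant at its lowest located minimum at ωB97M-V/def2-TZVP//B3LYP-D3(BJ)/def2-SVP in the gas phase lies 1.7 kcal/mol under the calculated value and counts as a hit.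

Next I look at the other end of the step. It comes with a reaction energy of 18.7 kcal/mol in electronic energy between the separate, relaxed molecules of the two sides at ωB97M-V/def2-TZVP//B3LYP-D3(BJ)/def2-SVP in the gas phase. The blind forecast of 8.0 kcal/mol for the reaction energy in electronic energy between the separate, relaxed molecules of the two sides at ωB97M-V/def2-TZVP//B3LYP-D3(BJ)/def2-SVP in the gas phase lies 10.7 kcal/mol under the calculated value.

Where do I count from? So far I have used the reactant at its lowest located minimum. The path has an end of its own as well. From the minimum at the reactant end of the path, the calculation reports a 34.4 kcal/mol barrier in electronic energy above the minimum at the reactant end of the path at ωB97M-V/def2-TZVP//B3LYP-D3(BJ)/def2-SVP in the gas phase.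

I fix the structures now and vary only the method. Keeping the structures of the saddle point and of the minima on both sides as B3LYP-D3(BJ)/def2-SVP gave them, the barrier in electronic energy above the reactant at its lowest located minimum in the gas phase is 19.6 kcal/mol at B3LYP-D3(BJ)/def2-SVP, 25.8 kcal/mol at B3LYP-D3(BJ)/def2-TZVP, 33.8 kcal/mol at PBE0-D3(BJ)/def2-TZVP and 34.7 kcal/mol at ωB97M-V/def2-TZVP. Now I take the shifts one at a time. In electronic energy in the gas phase, the change from B3LYP-D3(BJ)/def2-SVP to B3LYP-D3(BJ)/def2-TZVP//B3LYP-D3(BJ)/def2-SVP raises the barrier, counted from the reactant at its lowest located minimum, by 6.2 kcal/mol. Next, in electronic energy in the gas phase, the change from B3LYP-D3(BJ)/def2-SVP to PBE0-D3(BJ)/def2-TZVP//B3LYP-D3(BJ)/def2-SVP raises the barrier, counted from the reactant at its lowest located minimum, by 14.1 kcal/mol.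

The medium comes last. I have two solvents and two models for each. Going from the gas phase to a conductor-like polarizable continuum model of acetonitrile at B3LYP-D3(BJ)/def2-SVP, in electronic energy, raises the barrier, counted from the reactant at its lowest located minimum, by 1.6 kcal/mol. Next, going from the gas phase to the SMD (solvation model based on density) continuum model of acetonitrile at B3LYP-D3(BJ)/def2-SVP, in electronic energy, raises the barrier, counted from the reactant at its lowest located minimum, by 1.7 kcal/mol. I move to the second solvent. Going from the gas phase to a conductor-like polarizable continuum model of toluene at B3LYP-D3(BJ)/def2-SVP, in electronic energy, moves the barrier, counted from the reactant at its lowest located minimum, by 1.0 kcal/mol, which counts as about the same. Finally, going from the gas phase to the SMD (solvation model based on density) continuum model of toluene at B3LYP-D3(BJ)/def2-SVP, in electronic energy, raises the barrier, counted from the reactant at its lowest located minimum, by 1.1 kcal/mol.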